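The reaction as drawn is `C=CC[N+:8](=[CH2:5])[O-:3].CC[C:7](C)=[CH2:1]>>C=CC[N:8]1[CH2:5][C@@:7](C)(CC)[CH2:1][O:3]1`. One reactant, `C=CC[N+:8](=[CH2:5])[O-:3]`, has a nitrogen, N8, that carries an allyl group, a double bond to the methylene C5 and a single bond to the negatively charged oxygen O3. The other reactant, `[CH2:1]=[C:7](C)CC`, has a double bond between the terminal methylene C1 and C7, which carries a methyl group and an ethyl group. As drawn, from left to right, this step is a 1,3-dipolar cycloaddition of a nitrone to an alkene.

Two bonds form: C5-C7 and O3-C1. C5-N8 and C7-C1 each drop to a single bond. The product is a five-membered ring of N8, C5, C7, C1 and O3, with the allyl group still on N8. The saddle point treated here is exo, with the methyl group as the reference group.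

How high is the barrier of this step? From which starting point is it counted, and what becomes of the number when the level of theory or the medium changes? Unless something else is named, barriers are counted from the separated molecules and given in electronic energy, in the gas phase, at ωB97M-V/def2-TZVP//B3LYP-D3(BJ)/def2-SVP. For this saddle point the calculation arrives at an 18.0 kcal/mol barrier in electronic energy above the separated molecules at ωB97M-V/def2-TZVP//B3LYP-D3(BJ)/def2-SVP in the gas phase.

The two partners also form a complex at the reactant end of the path, a minimum that offers a second starting point. The same saddle point then carries a 21.0 kcal/mol barrier in electronic energy above the complex of the two partners at ωB97M-V/def2-TZVP//B3LYP-D3(BJ)/def2-SVP in the gas phase. How far apart do the two starting points lie at the level of the geometries? Counted from the complex of the two partners the barrier in electronic energy at B3LYP-D3(BJ)/def2-SVP in the gas phase is 4.7 kcal/mol higher than counted from the separated molecules. Keep basis-set superposition in mind: with a double-zeta basis, partners that sit close use each other's basis functions, so the complex and the saddle point both come out a few kcal/mol too low relative to the separated molecules.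

What happens when the structures stay as they are and only the energy evaluation changes? Keeping the structures of the saddle point and of the minima on both sides as B3LYP-D3(BJ)/def2-SVP gave them, the barrier in electronic energy above the separated molecules in the gas phase is 12.1 kcal/mol at B3LYP-D3(BJ)/def2-SVP, 10.8 kcal/mol at PBE0-D3(BJ)/def2-SVP, 19.2 kcal/mol at ωB97X-D/def2-TZVP and 18.0 kcal/mol at ωB97M-V/def2-TZVP. Taking the geometry's own level as the reference, from B3LYP-D3(BJ)/def2-SVP to PBE0-D3(BJ)/def2-SVP//B3LYP-D3(BJ)/def2-SVP the barrier, counted from the separated molecules, falls by 1.3 kcal/mol; both barriers are in electronic energy in the gas phase. Set against the same reference, from B3LYP-D3(BJ)/def2-SVP to ωB97X-D/def2-TZVP//B3LYP-D3(BJ)/def2-SVP the barrier, counted from the separated molecules, rises by 7.1 kcal/mol; both barriers are in electronic energy in the gas phase.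

The medium comes last, and the question is how the count responds to a continuum around the molecules. The barrier, counted from the separated molecules, rises by 2.9 kcal/mol on the way from the gas phase into a conductor-like polarizable continuum model of acetonitrile, at B3LYP-D3(BJ)/def2-SVP, in electronic energy, and the barrier, counted from the separated molecules, rises by 2.6 kcal/mol on the way from the gas phase into the SMD (solvation model based on density) continuum model of acetonitrile, at B3LYP-D3(BJ)/def2-SVP, in electronic energy. The second solvent adds its own pair: the barrier, counted from the separated molecules, rises by 1.6 kcal/mol on the way from the gas phase into a conductor-like polarizable continuum model of toluene, at B3LYP-D3(BJ)/def2-SVP, in electronic energy, and the barrier, counted from the separated molecules, rises by 1.7 kcal/mol on the way from the gas phase into the SMD (solvation model based on density) continuum model of toluene, at B3LYP-D3(BJ)/def2-SVP, in electronic energy.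

What remains is where the step leads, the ring of `C=CCN1C[C@@](C)(CC)CO1`. The path has a -23.5 kcal/mol reaction energy in electronic energy between the minima at the two ends of the path at B3LYP-D3(BJ)/def2-SVP in the gas phase. It also has a -28.4 kcal/mol reaction energy in electronic energy between the minima at the two ends of the path at ωB97M-V/def2-TZVP//B3LYP-D3(BJ)/def2-SVP in the gas phase.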